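`COc1ccccc1[C:1]1=[C:5](C)[CH2:7][S@@:9](=O)[O:6][CH2:2]1>>COc1ccccc1[C:1]([C:5](C)=[CH2:7])=[CH2:2].O=[S:9]=[O:6]`

`C[C:5]1=[C:1](c2cccc([N+](=O)[O-])c2)[CH2:2][O:6][S@@:9](=O)[CH2:7]1>>C[C:5]([C:1](c1cccc([N+](=O)[O-])c1)=[CH2:2])=[CH2:7].O=[S:9]=[O:6]`

The two reactions shown share their class: either one, taken from left to right as drawn, is a retro-hetero-Diels-Alder loss of sulfur dioxide from a sultine to a diene.

One change separates the two structures: the group on C1 is 2-methoxyphenyl in the 2-methoxyphenyl member and 3-nitrophenyl in the 3-nitrophenyl member. Left-hand side of each: a single molecule, a six-membered ring running C1, C5, C7, S9, O6, C2, with a double bond between C1 and C5, a methyl group on C5, and on S9 an oxygen outside the ring as well as ring atom O6. Right-hand side of each: two molecules, the diene with C2, C1, C5 and C7 in a chain, and sulfur dioxide, which holds S9, O6 and the other oxygen.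

The bond changes are alike in both members. Gone on the right: C7-S9 and C2-O6, so the ring is open and no bond joins S9 or O6 to carbon. C7-C5 rises to a double bond, C1-C2 rises to a double bond, and O6-S9 rises to a double bond. C5-C1 drops to a single bond.

The changed group sits on C1 on both sides, directly on an atom whose bonds change. On the left C1 is a ring carbon of the double bond; on the right it is an inner carbon of the diene, bonded to C2 and C5. Further off, the methoxy group of the 2-methoxyphenyl member stands on the aryl carbon next to the one bonded to C1, and the nitro group of the 3-nitrophenyl member stands one aryl carbon beyond that position.

The same structures, those optimised in the gas phase, are used in both media; a reaction energy is, for both members, the difference between the separate, relaxed molecules of the two sides, left-hand side subtracted from right-hand side; only the medium changes; the reaction energies stay electronic and at B3LYP-D3(BJ)/def2-SVP; two reaction energies within 1.0 kcal/mol of each other are too close to call; otherwise the more negative one is named as the lower.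

The 2-methoxyphenyl member's reaction energy in the gas phase amounts to 18.4 kcal/mol, the 3-nitrophenyl member's to 16.5 kcal/mol; the 3-nitrophenyl member's reaction energy is the lower of the two, by 1.9 kcal/mol.

In a conductor-like polarizable continuum model of toluene the 2-methoxyphenyl member shows a reaction energy of 18.5 kcal/mol, the 3-nitrophenyl member one of 17.1 kcal/mol: a difference of 1.4 kcal/mol, and the 3-nitrophenyl member lies lower.

The difference, the 3-nitrophenyl member's reaction energy less the 2-methoxyphenyl member's, is what a formal exchange would cost or give: the 3-nitrophenyl member's reaction forwards together with the 2-methoxyphenyl member's backwards.

From the gas phase to the conductor-like model of toluene, +0.1 kcal/mol is the shift of the 2-methoxyphenyl member's reaction energy and +0.6 kcal/mol that of the 3-nitrophenyl member's; with its sign, the difference is -1.9 kcal/mol before and -1.4 kcal/mol after the change, 0.5 kcal/mol apart.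

The count for this class covers 240 pairs built from 221 reactions: a pair's difference changes by a median of 0.2 kcal/mol, against 0.3 kcal/mol for a reaction energy alone, both as sizes; in eight pairs out of ten the change is 0.4 kcal/mol or less; for the 132 pairs that can be ranked in the gas phase, the ranking in the conductor-like model of toluene is the same in 125, reversed in none and too close to call in 7; this pair was itself counted.

Given a further pair from this class, take the difference as it stands in the gas phase and use that value in the conductor-like model of toluene: eight pairs out of ten stay within 0.4 kcal/mol; the ranking is kept in 125 of 132 ranked pairs; the 0.2 kcal/mol of a difference compares with 0.3 kcal/mol for a reaction energy on its own: larger, though not double; agreement between the two settings is counted; the accuracy of the continuum model is a separate matter.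

Held against that rule, this pair's difference changes by 0.5 kcal/mol, outside the rule's 0.4 kcal/mol; the 3-nitrophenyl member stays the lower member, in the gas phase and in the conductor-like model of toluene.

How often such an estimate holds was counted on some computed cases of the class; for further cases it may hold less often.

The def2-SVP basis is too small for the bonds of oxidised sulfur. On the same geometries the more reliable ωB97M-V/def2-TZVP gives gas-phase reaction energies of +11.7 kcal/mol for the 2-methoxyphenyl member and +10.0 kcal/mol for the 3-nitrophenyl member.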